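The ring in which the bonds change has four atoms at the saddle point, and you find those atoms in the reaction as drawn: `[CH2:2]=[CH2:1].C=N[C:4](=O)[CH2:9]C>>C=N[C:4](=O)[CH2:1][CH2:2][CH2:9]C`. What changes in this step is this: two carbon-carbon bonds form, a carbon-carbon bond breaks and a carbon-carbon double bond becomes a single bond; the class of this step holds steps that start from two molecules, taken from a public data set and computed anew, that share one pattern of such changes with it. In the steps of one class the same bonds change and the same ones share an atom; the members have at most 10 non-hydrogen atoms. What are the two molecules? One is ethene: C1 and C2 are joined by a double bond, and each bears two hydrogens and nothing else. The other is an acyl imine. Its carbonyl carbon, C4, bears the oxygen and a nitrogen, and that nitrogen carries a double bond to a terminal methylene. C4 is also bonded to C9, a methylene carbon that bears two hydrogens and a methyl group. Which bonds change? C1-C4 forms and C2-C9 forms. C9-C4 breaks, and C1-C2 drops to a single bond. Look at where the new bonds go: the two carbons of ethene attach to the two ends of the very bond that breaks, one carbon to each end. What is new in the product? C4 now bears C1 where it bore C9, and C9 bears C2 where it bore C4. C1 and C2 are now two methylene links between them, and the acyl group is an unbranched chain of five carbons, counted from C4 to the methyl carbon. Both barriers count from the separated molecules, at B3LYP-D3(BJ)/def2-SVP, with geometries and harmonic frequencies of that level, as ideal gases at 298.15 K and 1 atm each; in this class two molecules meet at the saddle point. To the electronic barrier are added the changes in zero-point energy and thermal enthalpy and the entropy term, which is minus the temperature times the change in entropy. +13.4 kcal/mol: that is the correction of this step, whose barrier is 72.2 kcal/mol in electronic energy and 85.6 kcal/mol in free energy. By itself the entropy term is +13.4 kcal/mol: two molecules that moved freely are one unit at the saddle point, and that motion is now vibration. Over 186 counted steps of the class: a median correction of +13.8 kcal/mol, +12.2 kcal/mol to +15.2 kcal/mol for four in five; this step's correction lies inside that range. A margin of 1.6 kcal/mol around the electronic barrier plus 13.8 kcal/mol took in at least four in five of these steps: keep it for a further step. The rule's answer for this step is 86.0 kcal/mol, the calculated barrier 85.6 kcal/mol; they part by 0.4 kcal/mol: inside the margin.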